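`CC[N:5]=[N+:8]=[N-:9].FC(F)(F)OC[C:7]#[CH:1]>>CC[n:5]1[n:8][n:9][c:7](COC(F)(F)F)[cH:1]1`

`CC[N:5]=[N+:8]=[N-:9].CCOC[C:7]#[CH:1]>>CCOC[c:7]1[n:9][n:8][n:5](CC)[cH:1]1`

One class holds both reactions shown: taken from left to right as drawn, either one is a 1,3-dipolar cycloaddition of an azide to an alkyne.

Common to both reactions is the azide `CC[N:5]=[N+:8]=[N-:9]`, which stands on the left-hand side of each: its ethyl group is on N5, and N9 is the terminal nitrogen of the chain N5, N8, N9. Beside it stands a terminal alkyne, `FC(F)(F)OC[C:7]#[CH:1]` in the trifluoromethoxy member and `CCOC[C:7]#[CH:1]` in the ethoxy member. In each alkyne, C1 carries the hydrogen and C7 carries a methylene group. The right-hand side of each reaction is a single molecule, `CC[n:5]1[n:8][n:9][c:7](COC(F)(F)F)[cH:1]1` in the trifluoromethoxy member and `CCOC[c:7]1[n:9][n:8][n:5](CC)[cH:1]1` in the ethoxy member: a triazole whose ring of five atoms runs N5, N8, N9, C7, C1. Two bonds are new there, N5-C1 and N9-C7. No link between two atoms is gone in either member; what is gone is the triple bond at C1-C7 and the double bonds N5-N8 and N8-N9 as drawn. The one group that is changed is trifluoromethoxy in one member and ethoxy in the other. On each side it stands on the methylene carbon attached to C7, so it is on none of the atoms whose bonds change and next to none: the methylene carbon lies between it and C7.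

The reaction energies compared are electronic ones, for the gas phase; two reaction energies within 1.0 kcal/mol of each other are too close to call; otherwise the more negative one is named as the lower; the structures of reactants and products were optimised once, at B3LYP-D3(BJ)/def2-SVP, and both levels use them; right-hand side less left-hand side, taken between the separate, relaxed molecules of the two sides: that is either member's reaction energy.

The trifluoromethoxy member has a reaction energy of -75.3 kcal/mol at M06-2X/def2-TZVP, the ethoxy member one of -73.4 kcal/mol; the difference comes to 1.9 kcal/mol, and the lower value belongs to the trifluoromethoxy member.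

At ωB97M-V/def2-TZVP the reaction energy of the trifluoromethoxy member is -78.7 kcal/mol and that of the ethoxy member -76.8 kcal/mol: a difference of 1.9 kcal/mol, and the trifluoromethoxy member lies lower.

The ethoxy member's reaction energy less the trifluoromethoxy member's equals the energy of an exchange on paper, in which the ethoxy member's reaction runs forwards and the trifluoromethoxy member's backwards.

The step from M06-2X/def2-TZVP to ωB97M-V/def2-TZVP changes the reaction energy of the trifluoromethoxy member by -3.4 kcal/mol and that of the ethoxy member by -3.4 kcal/mol; the difference is +1.9 kcal/mol both times: unchanged to the tenth.

The count for this class covers 697 pairs built from 504 reactions: one reaction energy shifts by 3.5 kcal/mol and a pair's difference by 0.2 kcal/mol (median sizes); in eight pairs out of ten the difference changes by 0.4 kcal/mol at most; a lower member is named at M06-2X/def2-TZVP in 469 pairs; at ωB97M-V/def2-TZVP that member stays lower in 432, gives way in none, and the call is too close in 37; the pairs counted for the class include this pair.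

Given a further pair from this class, the difference at M06-2X/def2-TZVP serves as the estimate at ωB97M-V/def2-TZVP, to within 0.4 kcal/mol eight times out of ten; the lower member stays the lower in 432 of 469 pairs that can be ranked; one reaction energy alone shifts by 3.5 kcal/mol in the median, at least double the 0.2 kcal/mol of a difference; whether either level is right in itself, these counts do not say.

In this pair the difference is the same to the tenth at both settings, within the rule's 0.4 kcal/mol; and the trifluoromethoxy member keeps the lower reaction energy from M06-2X/def2-TZVP to ωB97M-V/def2-TZVP.

How often such an estimate holds was counted on some computed cases of the class; for further cases it may hold less often.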